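`CC/[CH:6]=[S+:9]/[O-:8].COC(=O)[C:5]#[C:4]C(F)(F)F`

I look at the groups first. C6 carries one hydrogen and an ethyl group. S9 stands between C6 and O8, with the formal positive charge on S9 and the formal negative charge on O8. On the other partner, C5 carries the ester group and C4 carries the trifluoromethyl group. Neither alkyne carbon has a hydrogen.

I write the reaction out: `CC/[CH:6]=[S+:9]/[O-:8].COC(=O)[C:5]#[C:4]C(F)(F)F>>CC[C@H:6]1[S:9][O:8][C:5](C(=O)OC)=[C:4]1C(F)(F)F`.

As drawn, from left to right, this step is a 1,3-dipolar cycloaddition of a sulfine (a thiocarbonyl oxide) to an alkyne.

I read the changes next. C6-C4 forms. O8-C5 forms. C6-S9 drops to a single bond. C4-C5 goes from triple to double as drawn. The product ring has five atoms: C6, S9, O8, C5 and C4.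

How high is the climb? The forecaster reasoned that the ester group and the trifluoromethyl group would pull electron density out of the triple bond. It expected the filled orbital of the sulfine to donate into the empty orbital of the alkyne. The forecaster judged that this polarized pairing and the weak carbon-sulfur pi bond would decide the height of the barrier.

And how far down does the step go? The forecaster argued that two strong new single bonds would replace the alkyne pi bond and the weak carbon-sulfur pi bond. It expected part of that gain to go back to the fragile sulfur-oxygen single bond in the ring and to the lost charge stabilization of the sulfine.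

Now I need numbers. I fix the convention: energies are given in electronic energy at ωB97M-V/def2-TZVP//B3LYP-D3(BJ)/def2-SVP in the gas phase, unless something else is named, and a barrier is counted from the separated molecules.

The calculation gives a barrier of 14.1 kcal/mol in electronic energy above the separated molecules at ωB97M-V/def2-TZVP//B3LYP-D3(BJ)/def2-SVP in the gas phase.

On that height, the blind forecast of 17.0 kcal/mol for the barrier in electronic energy above the separated molecules at ωB97M-V/def2-TZVP//B3LYP-D3(BJ)/def2-SVP in the gas phase came out 2.9 kcal/mol too high.

I keep the geometries and vary the level alone. With the saddle point and the minima on both sides kept as optimised at B3LYP-D3(BJ)/def2-SVP, the barrier in electronic energy above the separated molecules in the gas phase comes to 2.8 kcal/mol at B3LYP-D3(BJ)/def2-SVP, 3.2 kcal/mol at B3LYP-D3(BJ)/6-31G(d), 8.0 kcal/mol at M06-2X/6-311+G(d,p), 17.8 kcal/mol at ωB97X-D/def2-TZVP and 14.1 kcal/mol at ωB97M-V/def2-TZVP.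

I take each level in turn against the geometry's own. Set against B3LYP-D3(BJ)/def2-SVP, B3LYP-D3(BJ)/6-31G(d)//B3LYP-D3(BJ)/def2-SVP moves the barrier, counted from the separated molecules, by 0.4 kcal/mol, which counts as about the same, both in electronic energy in the gas phase.

Next, set against B3LYP-D3(BJ)/def2-SVP, M06-2X/6-311+G(d,p)//B3LYP-D3(BJ)/def2-SVP raises the barrier, counted from the separated molecules, by 5.2 kcal/mol, both in electronic energy in the gas phase.

Then, set against B3LYP-D3(BJ)/def2-SVP, ωB97X-D/def2-TZVP//B3LYP-D3(BJ)/def2-SVP raises the barrier, counted from the separated molecules, by 15.0 kcal/mol, both in electronic energy in the gas phase.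

I turn to where the step leads. The path has a -52.7 kcal/mol reaction energy in electronic energy between the minima at the two ends of the path at ωB97M-V/def2-TZVP//B3LYP-D3(BJ)/def2-SVP in the gas phase.

The same path also carries a -61.2 kcal/mol reaction energy in electronic energy between the minima at the two ends of the path at B3LYP-D3(BJ)/def2-SVP in the gas phase.

The separated molecules show a -59.4 kcal/mol reaction energy in electronic energy between the separate, relaxed molecules of the two sides at ωB97M-V/def2-TZVP//B3LYP-D3(BJ)/def2-SVP in the gas phase.

The blind forecast of -38.0 kcal/mol for the reaction energy in electronic energy between the separate, relaxed molecules of the two sides at ωB97M-V/def2-TZVP//B3LYP-D3(BJ)/def2-SVP in the gas phase came out 21.4 kcal/mol too high.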